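The forecaster had the two drawn molecules, the list of bonds that change, the method and the medium. It had no energy, no optimised geometry and no charge. On the page the case is short. An ethyl group carries a sulfur with a formal negative charge, and a six-membered carbon ring carries one bromine. To fix the names, partner A is `CC[S-:8]`, which bears S8, and partner B is `[Br:2][CH:7]1CCCCC1`, which bears Br2 and C7. S8-C7 forms and C7-Br2 breaks, which leaves the thioether `CC[S:8][CH:7]1CCCCC1` and free bromide. C7 has two ring carbons and one hydrogen as its other neighbours.

The forecaster reasoned that a soft, polarizable sulfur anion should suit this kind of displacement. It reasoned that bromide should leave readily, and that the barrier should start from a modest level on these two counts. The forecaster thought two things would push it up. The ring methylene groups next to C7 were expected to get in the way of the incoming sulfur. The polar medium was expected to stabilise the free anion against a transition state with its charge spread out. Weighing these, the forecaster expected a barrier of middling height. For the geometry the forecaster assumed that both partial bonds would be stretched by a like proportion beyond their normal lengths. The forecaster judged that the release of free energy and the obstructed carbon would offset each other, and that the saddle point should therefore be central.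

Now to the optimised structures, beginning with the bond to bromine. In the starting bromide the calculation has a C7-Br2 distance of 2.04 Å at the reactant end of the path. At the saddle point it finds a C7-Br2 distance of 2.65 Å at the transition state. For this bond, the forecast of 2.45 Å for C7-Br2 came out 0.20 Å too short.

The new bond to sulfur comes next, and its end point in the thioether is an S8-C7 distance of 1.85 Å at the product end of the path. The saddle point shows an S8-C7 distance of 2.89 Å at the transition state. The forecast of 2.55 Å for S8-C7 came out 0.34 Å too short. Against the forecaster's guess of a like stretch, S8-C7 is stretched by a larger proportion than C7-Br2 at the saddle point. The three reacting atoms there make an angle S8-C7-Br2 of 144° at the transition state.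

Lengths alone leave open how much bonding is present, and for that a convention is needed: the charges are IAO charges and the bond orders are of Wiberg's kind, in the IAO basis, at B3LYP-D3(BJ)/ma-def2-SVP (with p functions on hydrogen). The computed structure has S8-C7 with a bond order of 0.28 at the transition state and C7-Br2 with a bond order of 0.37. Measured against the whole change of each bond, S8-C7 stands at 27% of its change in bond order, while C7-Br2 stands at 58% of its change in bond order. In the calculation the two forming and breaking bonds have made 43% of their change in bond order on average. On where the saddle point lies along the way, the blind forecast that the transition state would be central holds: the saddle point is central.

The charges can be followed atom by atom. Sulfur carries -0.90 e on S8 at the reactant end of the path and -0.71 e on S8 at the transition state. Bromine goes from -0.20 e on Br2 at the reactant end of the path to -0.69 e on Br2 at the transition state.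

That leaves the energies, and one convention covers them: unless something else is named, an energy here is a free energy (harmonic, 1 M) at ωB97X-D/def2-TZVP on geometries from B3LYP-D3(BJ)/ma-def2-SVP (with p functions on hydrogen) in a conductor-like polarizable continuum model of acetonitrile, and a barrier is counted from the separated molecules; the geometries were optimised in that medium too. A useful way to look at the climb is to ask what it costs to bend each molecule into its shape at the saddle point, and what the two then get back from each other. Here the 0.0 kcal/mol of electronic energy to distort partner A, the 15.5 kcal/mol of electronic energy to distort partner B and the electronic interaction energy of -6.5 kcal/mol between them add up to the barrier of 9.0 kcal/mol in electronic energy above the separated molecules at B3LYP-D3(BJ)/ma-def2-SVP (with p functions on hydrogen) in a conductor-like polarizable continuum model of acetonitrile. Across the whole step the calculation arrives at a reaction energy in free energy (harmonic, 1 M) between the separate, relaxed molecules of the two sides at ωB97X-D/def2-TZVP//B3LYP-D3(BJ)/ma-def2-SVP (with p functions on hydrogen) in a conductor-like polarizable continuum model of acetonitrile that comes to -33.7 kcal/mol. What remains is the height of the saddle point. The computed result is a barrier in free energy (harmonic, 1 M) above the separated molecules at ωB97X-D/def2-TZVP//B3LYP-D3(BJ)/ma-def2-SVP (with p functions on hydrogen) in a conductor-like polarizable continuum model of acetonitrile that comes to 22.5 kcal/mol. Set against that figure, the blind forecast of 23.0 kcal/mol for the barrier in free energy (harmonic, 1 M) above the separated molecules at ωB97X-D/def2-TZVP//B3LYP-D3(BJ)/ma-def2-SVP (with p functions on hydrogen) in a conductor-like polarizable continuum model of acetonitrile came out 0.5 kcal/mol too high, which counts as a hit.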